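Question: along the path of the step `C[C:7](C)=[S+:1][O-:3].C[C:5]#[C:2]C(F)F>>C[C:7]1(C)[S:1][O:3][C:2](C(F)F)=[C:5]1C`, where does the transition state lie, how high is the barrier, and do the two new bonds change together or one after the other?

Answer: two bonds have to be made, C7-C5 and O3-C2, and no bond is drawn as broken outright. C7-S1 drops to a single bond. C5-C2 is drawn as a triple bond on the left of the arrow and as a double bond on the right.

In the sulfine `C[C:7](C)=[S+:1][O-:3]`, C7 carries two methyl groups and a double bond to S1. S1 carries the formal positive charge and is bonded to O3, which carries the formal negative charge. In the alkyne `C[C:5]#[C:2]C(F)F`, C5 carries a methyl group and C2 carries a difluoromethyl group. The two ends of the chain C7, S1, O3 each take one alkyne carbon: as drawn, C7 goes to C5 and O3 goes to C2. In `C[C:5]1=[C:2](C(F)F)[O:3][S:1][C:7]1(C)C` the atoms C7, S1, O3, C2 and C5 make a ring of five, and the formal charges are gone.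

The step drawn here, read from left to right, is a 1,3-dipolar cycloaddition of a sulfine (a thiocarbonyl oxide) to an alkyne.

The structures leave the path itself open. In how many stages does it run? Where along it does the transition state stand, and how high? How do the two new bonds share the change?

Now to the calculation. Unless something else is named, an energy here is an electronic energy at B3LYP-D3(BJ)/def2-SVP in the gas phase, and a barrier is counted from the complex of the two partners. By bond order is meant the Wiberg bond order in the IAO basis. The path has a single stage.

The atoms to watch along this path are the two pairs that end up bonded, each with its distance and its bond order. 3% into the stretch of the path in which the bonds change, the electronic energy at B3LYP-D3(BJ)/def2-SVP in the gas phase stands at 14.0 kcal/mol above the complex of the two partners; C7-C5 is 2.74 Å long (bond order 0.05), O3-C2 is 2.45 Å long (0.07).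

The next place to look is the saddle point, the top of the energy profile. The transition state lies at 40% of the stretch of the path in which the bonds change, and judged by how far the bond changes have come, the transition state is early. For its height, the calculation gives a barrier of 23.8 kcal/mol in electronic energy above the complex of the two partners at B3LYP-D3(BJ)/def2-SVP in the gas phase. Beside it stands a barrier of 30.2 kcal/mol in electronic energy above the complex of the two partners at ωB97M-V/def2-TZVP//B3LYP-D3(BJ)/def2-SVP in the gas phase.

That leaves the question of how the two new bonds share the change. C7-C5 reaches half of its change at 52% of the stretch of the path in which the bonds change, and O3-C2 reaches half of its change at 55% of that stretch.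

Then the same two pairs of atoms come up once more, on the product side of the saddle point. 98% into the stretch of the path in which the bonds change, the electronic energy at B3LYP-D3(BJ)/def2-SVP in the gas phase stands at 26.8 kcal/mol below the complex of the two partners; C7-C5 is 1.63 Å long (bond order 0.93), O3-C2 is 1.42 Å long (0.99).

Here, at 98% of that stretch the path is not yet at its end: the energy there lies 21.1 kcal/mol above the minimum at the product end of the path. The whole step has a -47.9 kcal/mol reaction energy in electronic energy between the minima at the two ends of the path at B3LYP-D3(BJ)/def2-SVP in the gas phase. The def2-SVP basis is too small for the bonds of oxidised sulfur. B3LYP-D3(BJ)/def2-SVP puts this step's reaction energy too low: on the same geometries ωB97M-V/def2-TZVP gives -40.4 kcal/mol.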